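On the reactant side of `CC(C)[C:5]1=[CH:1][CH2:7][N:8]=[N:6][C@H:2]1C>>CC(C)/[C:5]([CH:1]=[CH2:7])=[CH:2]/C.[N:8]#[N:6]`, an isopropyl group sits on C5 and a methyl group and one hydrogen sit on C2, the ring carbon bonded to N6. As drawn, from left to right, this step is a retro-Diels-Alder loss of dinitrogen from a 3,6-dihydropyridazine to a diene. The reactant `CC(C)[C:5]1=[CH:1][CH2:7][N:8]=[N:6][C@H:2]1C` is a six-membered ring made up of C5, C1, C7, N8, N6 and C2, with a carbon-carbon double bond at C1-C5 and a nitrogen-nitrogen double bond at N6-N8. C1 bears one hydrogen, and C7 is a methylene carbon lying between C1 and N8. C2 is drawn as a stereocentre. The product side has two separate molecules: the open-chain diene `[CH2:7]=[CH:1]/[C:5](=[CH:2]\C)C(C)C`, with its four-carbon unit running C7, C1, C5, C2, and dinitrogen `[N:8]#[N:6]`. The two bonds that join the nitrogen pair to carbon, C7-N8 and C2-N6, break. C7-C1 rises to a double bond, and C5-C2 rises to a double bond. C1-C5 drops to a single bond. N6-N8 rises to a triple bond. In the diene, C7 is a terminal methylene carbon, and C2 is a doubly bonded carbon bearing the methyl group and one hydrogen. Only the level of the energy changes: the geometries are those of B3LYP-D3(BJ)/def2-SVP; all energies are electronic energies in the gas phase; by reaction energy is meant the difference between the separate, relaxed molecules of the two sides. This step's reaction energy is -29.4 kcal/mol at B3LYP-D3(BJ)/def2-SVP and -33.8 kcal/mol at ωB97M-V/def2-TZVP: a shift of -4.4 kcal/mol. Among the 345 steps counted for this class, the same change of level shifts the reaction energy by -5.0 kcal/mol in the median, by -6.5 kcal/mol to -3.4 kcal/mol in eight of ten; this step, one of those counted, lies inside that span. For a further step of this class, take 5.0 kcal/mol off its reaction energy at B3LYP-D3(BJ)/def2-SVP to estimate the one at ωB97M-V/def2-TZVP, usually to within 1.6 kcal/mol, that span's farthest reach from its median; what the margin covers is the shift's spread among the counted steps, not the error of either level. Applied to this step, the rule turns -29.4 kcal/mol into -34.4 kcal/mol (less 5.0 kcal/mol), where ωB97M-V/def2-TZVP gives -33.8 kcal/mol, 0.6 kcal/mol away, inside the margin.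

How often such an estimate holds was counted on some computed cases of the class; for further cases it may hold less often.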